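`CS[C:3](=[S:6])[O:2][C@H:8](C)[CH2:9]CC(=O)C(F)(F)F`

How much does the barrier of this step change when I take another level of theory?

Let us begin with the ring in which the bonds change: at the saddle point the reacting atoms form a ring of six atoms, namely C3, S6, H9, C9, C8 and O2. Here is the reaction they belong to: `CS[C:3](=[S:6])[O:2][C@H:8](C)[CH2:9]CC(=O)C(F)(F)F>>CS[C:3]([SH:6])=[O:2].C/[CH:8]=[CH:9]/CC(=O)C(F)(F)F`.

The step drawn here, read from left to right, is a Chugaev elimination.

Now read the left side with care. C3 carries the doubly bonded S6, O2 and a sulfur bearing a methyl group. O2 leads on to C8, which bears a methyl group of its own. C8 is joined to C9, which holds H9 and the chain ending in the trifluoromethyl ketone. Reading round the ring, H9-S6 forms, H9-C9 breaks and C8-O2 breaks. C9-C8 rises to a double bond, O2-C3 rises to a double bond, and C3-S6 drops to a single bond. So one bond forms and two break, and the right side shows two molecules: one holds C3, the other holds the new double bond between C8 and C9.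

So much for the drawing. The saddle point and the minima on both sides were optimised at B3LYP-D3(BJ)/def2-SVP, the geometry's own level, and every other level is a single point on those structures.

What is open, then? How far does each other level stand from the geometry's own level? Does a change of basis set alone make a difference, and in which direction? And what becomes of the reaction energy?

The setting, unless another is named: electronic energy, B3LYP-D3(BJ)/def2-SVP, the gas phase, with a barrier measured from the reactant at its lowest located minimum.

Begin with the level that keeps the basis set of the geometry's own level. Going from B3LYP-D3(BJ)/def2-SVP to ωB97X-D/def2-SVP//B3LYP-D3(BJ)/def2-SVP, in electronic energy in the gas phase, raises the barrier, counted from the reactant at its lowest located minimum, by 5.8 kcal/mol.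

The next level changes the basis set alone. Going from B3LYP-D3(BJ)/def2-SVP to ωB97X-D/6-311+G(d,p)//B3LYP-D3(BJ)/def2-SVP, in electronic energy in the gas phase, raises the barrier, counted from the reactant at its lowest located minimum, by 2.5 kcal/mol.

The final level again changes the basis set alone. Going from B3LYP-D3(BJ)/def2-SVP to ωB97X-D/def2-TZVP//B3LYP-D3(BJ)/def2-SVP, in electronic energy in the gas phase, raises the barrier, counted from the reactant at its lowest located minimum, by 3.3 kcal/mol.

Now the barriers themselves, in the same order of levels. The starting point is a 34.7 kcal/mol barrier in electronic energy above the reactant at its lowest located minimum at B3LYP-D3(BJ)/def2-SVP in the gas phase. The first single point gives a 40.5 kcal/mol barrier in electronic energy above the reactant at its lowest located minimum at ωB97X-D/def2-SVP//B3LYP-D3(BJ)/def2-SVP in the gas phase. The second gives a 37.2 kcal/mol barrier in electronic energy above the reactant at its lowest located minimum at ωB97X-D/6-311+G(d,p)//B3LYP-D3(BJ)/def2-SVP in the gas phase. The third gives a 38.0 kcal/mol barrier in electronic energy above the reactant at its lowest located minimum at ωB97X-D/def2-TZVP//B3LYP-D3(BJ)/def2-SVP in the gas phase.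

Now the reaction energies, taken in that order once more. The geometry's own level gives a reaction energy of 17.1 kcal/mol in electronic energy between the separate, relaxed molecules of the two sides at B3LYP-D3(BJ)/def2-SVP in the gas phase. The first single point gives a reaction energy of 18.2 kcal/mol in electronic energy between the separate, relaxed molecules of the two sides at ωB97X-D/def2-SVP//B3LYP-D3(BJ)/def2-SVP in the gas phase. The second gives a reaction energy of 13.6 kcal/mol in electronic energy between the separate, relaxed molecules of the two sides at ωB97X-D/6-311+G(d,p)//B3LYP-D3(BJ)/def2-SVP in the gas phase. The third gives a reaction energy of 12.1 kcal/mol in electronic energy between the separate, relaxed molecules of the two sides at ωB97X-D/def2-TZVP//B3LYP-D3(BJ)/def2-SVP in the gas phase.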